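Notes to self, beginning with what is drawn: `[C@@H](CC=C(C)C)(C1=CC(c2c(ccc(c2C1=O)O)O)=O)OC[C@@H](C)[OH:7].C1CN(CC1)c1cc[n+:9]([C:8](C(C)C)=O)cc1.[O-:1]C(C(C)C)=O>>C1C(c2c(C(=O)C=1[C@H](OC[C@@H](C)[O:7][C:8](C(C)C)=O)CC=C(C)C)c(O)ccc2O)=O.[OH:1]C(=O)C(C)C.c1cc(cc[n:9]1)N1CCCC1`

As drawn, the step is an acyl transfer from an acyl pyridinium ion to an alcohol, with a carboxylate taking the proton.

Left side. In the substrate the reacting site is a secondary hydroxyl group on a side chain tied through an ether oxygen to the quinone ring system: O7 bears H7. In the isobutyryl pyrrolidinopyridinium, the carbonyl carbon C8 is bonded to the ring nitrogen N9, which bears the positive charge. A pyrrolidine ring stands on the ring carbon opposite N9. The isobutyrate bears its negative charge on O1.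

Right side. O7 is bonded to C8 in an ester, the former H7 is on O1 in isobutyric acid, and N9 is a neutral pyridine nitrogen. So O7-C8 and H7-O1 form, while C8-N9 and O7-H7 break.

The forecaster was given the structures, the bonds that change, the method and what was asked, but no number. The forecaster reasoned that losing both ionic charges would make the step strongly downhill, and that this should hold the barrier down. The forecaster thought the pyrrolidino group would lower the electrophilicity of C8, and, mistakenly, that it would make the pyridine a good neutral leaving group; this donor in fact makes the pyridine more basic and a poorer leaving group. The forecaster expected a tightly bound ion pair in the reactant, and it reasoned that partly reorganising that pair would add to the barrier.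

For the proton, the forecaster reasoned that an alcohol would be much less acidic than the carboxylic acid in the gas phase, and that proton transfer alone would be uphill. It reasoned that O7 bonding to C8 would turn the hydroxyl group into an oxonium-like acid, and that its proton would then move readily to the carboxylate. The forecaster expected H7 just beyond the midpoint toward O1 in the transition structure, with a short H7-O1 distance and a stretched O7-H7 distance.

Turning to the calculation, the scale is gas-phase electronic energy, from the minimum at the start of the path; at the start of the path the molecules lie together as one complex. Behind geometries and energies stands OrbMol v2, which is a neural network potential. The potential was trained to match ωB97M-V/def2-TZVPD. Electronic energies were corrected by a small network taught on related steps at the potential's target DFT level.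

The calculation yields a 5.9 kcal/mol barrier. The blind forecast of 12.0 kcal/mol for the barrier lies 6.1 kcal/mol over the calculated value. The barrier is counted from a single conformer and arrangement of the partners, and a lower one may exist.

Next comes a reaction energy of -19.7 kcal/mol between the path's two minima, where the products stay together as one complex.

Now the geometry, with C8 up for inspection. Computed structures have a C8-N9 separation of 1.48 Å at the reactant end of the path and C8-N9 at 1.53 Å in the transition state. The ester linkage appears as O7-C8 at 1.97 Å at the saddle and O7-C8 at 1.36 Å at the end of the path.

A note on terms: GFN2-xTB supplied the Wiberg bond orders. C8 shows O7-C8 with a bond order of 0.31 at the saddle and C8-N9 with a bond order of 0.83. H7 shows O7-H7 with a bond order of 0.38 and H7-O1 with a bond order of 0.44.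

Then the lengths around H7. The optimised structures have O7-H7 at 1.00 Å at the reactant end and O7-H7 at 1.22 Å in the transition structure. The forecast of 1.30 Å for O7-H7 is 0.08 Å longer than the calculated value.

At O1 the computation finds H7-O1 measuring 0.98 Å at the product end and H7-O1 at 1.20 Å in the transition structure. The forecast of 1.14 Å for H7-O1 is 0.06 Å shorter than the calculated value. The electronic energies hold no zero-point energy, and a hydrogen moves in this step. At the end of this path the pyridine has left the carbon; a shallow tetrahedral adduct on the way is not ruled out at the reference level.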